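On seeing the structures, the forecaster thought of one atom: the methoxy oxygen. Before weighing that thought, a sceptic wants the drawing itself: `CCOC(=O)C[S:7]C.CO[CH2:1][Br:6]>>CCOC(=O)C[S@+:7](C)[CH2:1]OC.[Br-:6]`. As drawn, from left to right, this step is a bimolecular alkylation of a sulfide by an alkyl halide to a sulfonium salt. Partner A is `CCOC(=O)C[S:7]C`, which bears S7, and partner B is `CO[CH2:1][Br:6]`, which bears C1 and Br6. S7 is bonded to a methyl group and to a methylene carbon that leads on to the ester group. C1 is a methylene carbon that carries the methoxy group and Br6. On the right of the arrow, S7 has three carbon neighbours and a formal positive charge, and the bromine stands alone as an anion. S7-C1 forms and C1-Br6 breaks, and both changes belong to the same step.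

The forecaster reasoned that a lone pair on the oxygen would stabilise positive charge developing on C1 as bromide departed. It judged S7 a soft, polarizable nucleophile and C1 an accessible carbon. It assumed that a polar medium would favour the charge-separated transition state. The forecaster inferred its figure for the barrier from these three features. It reasoned that the bond to bromine would stretch before sulfur was tightly engaged, and that sulfur should still stand off from C1. The forecaster argued that this would give the transition state a dissociative, cation-like character. It also reasoned that a downhill step with an activated electrophile should reach its transition state early.

All of that is argument, and each part of it needs a number. The plainest thing to ask about is the geometry of the saddle point. How far has the bromine travelled from its carbon? Starting from a C1-Br6 distance of 2.07 Å at the reactant end of the path, the calculation arrives at a C1-Br6 distance of 2.88 Å at the transition state. The forecast of 2.65 Å for C1-Br6 was 0.23 Å too short.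

And where is the sulfur at that moment? The path ends with an S7-C1 distance of 1.92 Å at the product end of the path, and the saddle point itself has an S7-C1 distance of 2.61 Å at the transition state. The forecast of 2.55 Å for S7-C1 was 0.06 Å too short, which counts as a hit.

Distances alone leave a question open: how much of each bond is present at that geometry? A definition comes in here. By bond order is meant the Wiberg bond order in the IAO basis, by charge the IAO charge, at B3LYP-D3(BJ)/ma-def2-SVP (with p functions on hydrogen). The optimised structure has S7-C1 with a bond order of 0.29 at the transition state and C1-Br6 with a bond order of 0.20. What do those values amount to when each bond is measured against its own two ends? S7-C1 stands at 33% of its change in bond order, and C1-Br6 stands at 77% of its change in bond order. On average the two forming and breaking bonds stand at 55% of their change in bond order. The blind forecast that the transition state would be early does not hold: this is a central transition state. As for the two bonds side by side, at the transition state, S7-C1 is less advanced than C1-Br6.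

The next thing to establish is the direction of electron flow. The frontier orbitals of the separate partners come first. The gap from the HOMO of partner B to the LUMO of partner A at B3LYP-D3(BJ)/ma-def2-SVP (with p functions on hydrogen), 7.0 eV, is larger than the gap from the HOMO of partner A to the LUMO of partner B at B3LYP-D3(BJ)/ma-def2-SVP (with p functions on hydrogen), 5.7 eV. Does the charge at the saddle point run the same way? Partner A has given up 0.23 e of charge at the transition state, and partner B has taken up 0.23 e of charge at the transition state. Atom by atom, the leaving atom goes from -0.24 e on Br6 at the reactant end of the path to -0.82 e on Br6 at the transition state. The attacking atom goes from 0.08 e on S7 at the reactant end of the path to 0.24 e on S7 at the transition state.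

What remains is the price of reaching this geometry, and a price needs a convention. Unless something else is named, an energy here is an enthalpy at ωB97M-V/def2-TZVP on geometries from B3LYP-D3(BJ)/ma-def2-SVP (with p functions on hydrogen) in a conductor-like polarizable continuum model of acetonitrile, and a barrier is counted from the complex of the two partners; the geometries were optimised in that medium too. Where does the cost fall between the two molecules? The electronic distortion energy of partner B at B3LYP-D3(BJ)/ma-def2-SVP (with p functions on hydrogen) in a conductor-like polarizable continuum model of acetonitrile, 14.3 kcal/mol, is larger than that of partner A, 0.8 kcal/mol. Against that stands an electronic interaction energy of -12.1 kcal/mol between the two distorted partners at the transition state at B3LYP-D3(BJ)/ma-def2-SVP (with p functions on hydrogen) in a conductor-like polarizable continuum model of acetonitrile. The 0.8 kcal/mol of electronic energy to distort partner A, the 14.3 kcal/mol of electronic energy to distort partner B and the electronic interaction energy of -12.1 kcal/mol between them add up to the barrier of 3.0 kcal/mol in electronic energy above the separated molecules at B3LYP-D3(BJ)/ma-def2-SVP (with p functions on hydrogen) in a conductor-like polarizable continuum model of acetonitrile.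

How do the two ends of the path compare? Between them the calculation has a reaction energy in enthalpy between the minima at the two ends of the path at ωB97M-V/def2-TZVP//B3LYP-D3(BJ)/ma-def2-SVP (with p functions on hydrogen) in a conductor-like polarizable continuum model of acetonitrile that comes to -0.5 kcal/mol.

One question is left, the height of the climb out of the complex. Here the calculation arrives at a barrier of 10.2 kcal/mol in enthalpy above the complex of the two partners at ωB97M-V/def2-TZVP//B3LYP-D3(BJ)/ma-def2-SVP (with p functions on hydrogen) in a conductor-like polarizable continuum model of acetonitrile. The blind forecast of 11.0 kcal/mol for the barrier in enthalpy above the complex of the two partners at ωB97M-V/def2-TZVP//B3LYP-D3(BJ)/ma-def2-SVP (with p functions on hydrogen) in a conductor-like polarizable continuum model of acetonitrile was 0.8 kcal/mol too high, which counts as a hit.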